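The forecaster thought at once of a saturated carbon hopping from one terminus of a three-carbon unit to the other. Let us put the structures on the board and see what it was looking at. The reactant is `C=[C:7]=[CH:9][C:8](=O)[CH2:2]N` and the product is `C=[C:7]([CH:9]=[C:8]=O)[CH2:2]N`. C2 is the methylene carbon that bears the amino group. In the reactant it is bonded to the carbonyl carbon C8; in the product it is bonded to C7, the middle carbon of the allene in the reactant. Between the two pictures C2-C7 forms and C2-C8 breaks. C9 bridges C7 and C8, so the four reacting atoms make a four-membered ring at the saddle point.

Now the reasoning. The forecaster argued that a saturated carbon should be poorly suited to carrying two partial bonds at once, and that such a shift should therefore be costly. It reasoned that the amino group could feed electron density into the migrating carbon, and that the carbonyl oxygen could take up negative charge. The forecaster expected this polarisation to bring the barrier down against a bare alkyl migration, though it thought the four-centre arrangement would keep its price. On the position of the transition state, the forecaster judged that the two sides should be close in energy, so it expected a central one. For the two lengths it expected the breaking bond to be a little shorter than the forming one.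

That is the expectation. We turn to the calculation.

The energies are electronic energies at B3LYP-D3/TZVP in the gas phase, each side as the set optimised it: the energies and the saddle point come from the RGD1 data set, which assigned the saddle point to this reaction with a trained classifier and reports no path followed from it at a DFT level. Ours are the bond orders (Wiberg, IAO basis) and the IAO charges, at B3LYP-D3(BJ)/def2-SVP on the set's geometries.

We look at the geometry of the saddle point before anything else, and the calculation gives C2-C7 at 2.34 Å and C2-C8 at 2.29 Å at the transition state. The bond orders belong beside these lengths: we find a C2-C7 bond order of 0.31 and a C2-C8 bond order of 0.31. On how much of the change each has made: C2-C7 stands at 31% of its change in bond order, and C2-C8 stands at 68% of its change in bond order. For the pair as a whole, on average the two forming and breaking bonds stand at 49% of their change in bond order. The bridge through C9 shows a C8-C9 bond order of 1.38 and a C9-C7 bond order of 1.40.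

Next the energies. The calculation gives a barrier of 68.6 kcal/mol above the reactant. Between the two sides it gives a reaction energy of -9.2 kcal/mol. At this level the reaction is more downhill than the forecaster expected when it judged the two sides close in energy. For the back reaction we have a 77.8 kcal/mol reverse barrier above the product.

Now we go through the items one by one. On the height: the blind forecast of 41.0 kcal/mol for the barrier was 27.6 kcal/mol too low. On the forming bond: the blind forecast of 2.15 Å for C2-C7 at the transition state was 0.19 Å too short. On the breaking bond: the forecast of 2.05 Å for C2-C8 was 0.24 Å too short. On the position of the saddle point: the blind forecast that the transition state would be central holds: this is a central transition state.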